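Here is the reaction, and your task is to name, by their labels, the bonds to be made and broken: `Fc1cccc([CH:6]=[CH2:3])c1.C[C:7](=[O:5])[O:8][OH:2]>>Fc1cccc([C@@H:6]2[CH2:3][O:2]2)c1.C[C:7]([OH:5])=[O:8]`. As drawn, from left to right, this step is an epoxidation of an alkene by a peracid (the Prilezhaev reaction). Three bonds have to be made: C3-O2, C6-O2 and H2-O5. Two have to be broken: O2-O8 and O2-H2.

What are you looking at on the left? The alkene is `[CH2:3]=[CH:6]c1cccc(F)c1`. C3 and C6 are joined by the double bond. C3 is a methylene end with two hydrogens, and C6 carries one hydrogen and a benzene ring. That ring bears a fluorine, with one ring carbon between the carbon holding the fluorine and the carbon bonded to C6. The fluorine therefore stands on no reacting atom.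

And the partner? The peracid is `C[C:7](=[O:5])[O:8][OH:2]`. C7 carries a methyl group, a double bond to O5 and a single bond to O8. O8 is bonded to O2, and O2 carries H2.

Which oxygen ends up on the alkene? It is O2, the end of that chain, which bonds to both C3 and C6. Where does H2 go? It goes to O5, as H2-O5 forms. C7-O5 drops to a single bond, O8-C7 rises to a double bond, and C3-C6 drops to a single bond.

What is new on the alkene side? It is a three-membered ring of C3, C6 and O2, drawn as `Fc1cccc([C@@H]2CO2)c1`. The remainder of the peracid is the carboxylic acid `CC(=O)O`.

Electronic energies in the gas phase, barriers from the separated molecules; both levels on geometries from B3LYP-D3(BJ)/def2-SVP. From B3LYP-D3(BJ)/def2-SVP to ωB97M-V/def2-TZVP this step's barrier goes from 12.9 kcal/mol to 25.4 kcal/mol: by +12.5 kcal/mol. Its class, 149 steps computed alike, has a median of +12.4 kcal/mol for that change, with eight of ten from +10.9 kcal/mol to +13.4 kcal/mol: this step lies inside that span. For a next step of this class computed alike: add the class's median to the barrier at B3LYP-D3(BJ)/def2-SVP and allow for 1.5 kcal/mol: so near the sum came to the barrier at ωB97M-V/def2-TZVP in eight of ten or more of these steps. For this step too the sum came within the allowance: 25.3 kcal/mol, 0.1 kcal/mol from its barrier at ωB97M-V/def2-TZVP.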